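`[H]/[O+:1]=[C-:7]/[CH:4](N)/[C:8](N)=C\C`

What has to be known about a molecule drawn with formal charges on two neighbouring atoms? To begin with, which of its bonds is at stake.

C8-C4 is the bond that breaks at the head of this chain of steps. In the starting molecule `[H]/[O+]=[C-]/C(N)/C(N)=C\C`, with labels `[H]/[O+:1]=[C-:7]/[CH:4](N)/[C:8](N)=[CH:9]\C`, C4 carries a hydrogen and an amino group and is bonded on one side to C7 and on the other side to C8. C7 has a formal negative charge and only two neighbours, C4 and O1. O1 has a formal positive charge, a hydrogen and, as drawn, a double bond to C7. C8 carries a second amino group and a double bond to C9, and C9 carries a methyl group.

Which atom takes up C8 when C4 lets it go? In step 1 C7-C8 forms and C8-C4 breaks. That gives `C/C=C(N)\C(O)=C/N`, with labels `C/[CH:9]=[C:8](N)\[C:7]([OH:1])=[CH:4]/N`. Read off the drawing: C8, with its amino group and its double bond to C9, now sits on C7, and C4 keeps its hydrogen and its amino group. The formal charges are gone. C7-O1 drops to a single bond, which leaves a plain hydroxyl group on C7, and C7-C4 rises to a double bond. The product is an open molecule with two carbon-carbon double bonds, and the single bond that joins them is C7-C8, the new bond.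

How does the saddle point look beside these two drawings? C4, C7 and C8 form a ring of three atoms there, with O1 outside it. How long are the two ring bonds that change? The optimised structure has 1.80 Å for C8-C4 and 1.85 Å for C7-C8 at the saddle point of step 1. How much bonding is in each of them? A word on the measure: the bond orders are of Wiberg's kind, in the IAO basis and the charges are IAO charges, at B3LYP-D3(BJ)/def2-SVP on the data set's geometries. On that measure the calculation finds a bond order of 0.54 for C8-C4 at the saddle point of step 1 and a bond order of 0.50 for C7-C8. The two bonds that only change their order come out with a bond order of 1.19 for C7-C4 and a bond order of 1.10 for C7-O1.

How high does that saddle point stand? An energy means nothing until its convention is spelled out. At B3LYP-D3/TZVP in the gas phase, all energies are electronic energies, without zero-point or thermal corrections; a barrier counts from the molecule before its step, optimised on its own. Bond orders and charges are ours, at B3LYP-D3(BJ)/def2-SVP on the RGD1 data set's geometries; the energies, at B3LYP-D3/TZVP, are the set's own; it tied each saddle point to its reaction by a trained classifier and reports no path followed from any of them at a DFT level. The data set lists step 1 in the opposite direction: there the side told here as the reactant is listed as the product, and the barrier told here is counted from the data set's own energies of the saddle point and of that side. Does each saddle point truly belong to the two drawings beside it? With that question left open, the calculation gives a barrier of 21.3 kcal/mol for step 1. What does the product give back? It comes with a reaction energy of -44.6 kcal/mol for step 1. The way back has a reverse barrier of 65.9 kcal/mol for step 1.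

Can the labels be trusted into the next entry? Labels run through the whole chain; which of several like atoms carries a label into the next step is our convention and no finding.

What is there in the open molecule to work with? Its two outer carbons are C4, with a hydrogen and an amino group, and C9, with a hydrogen and a methyl group; between them stand C7 and C8. In step 2 C4-C9 forms. That gives `CC1C(N)=C(O)C1N`, with labels `C[CH:9]1[CH:4](N)[C:7]([OH:1])=[C:8]1N`. The product is a ring of four carbon atoms with one double bond in it. C7-C4 drops to a single bond, C8-C9 drops to a single bond, and C7-C8 rises to a double bond. The hydroxyl group stands on C7 and an amino group on C8, the two carbons of that double bond. C4 and C9 are saturated, each with a hydrogen, and they carry the other amino group and the methyl group.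

How close are C4 and C9 at the saddle point, where the reacting atoms form a ring of four atoms? The calculation places them at a C4-C9 distance of 2.32 Å at the saddle point of step 2. The new bond has a bond order of 0.47 for C4-C9. Around the ring stand a bond order of 1.24 for C7-C4, a bond order of 1.44 for C7-C8 and a bond order of 1.25 for C8-C9.

What does this closure cost? It comes with a barrier of 45.4 kcal/mol for step 2. On which side of its reactant does the ring lie? This closure has a reaction energy of 7.6 kcal/mol for step 2. The way back has a reverse barrier of 37.7 kcal/mol for step 2.

May the two entries be read as one road? The numbers do not say that a molecule would take this road: the data set holds each step as an entry of its own, and the joining is ours: one entry's product is the next entry's reactant, and its energies in the two entries agree within 0.05 kcal/mol. What has changed between the two ends of the road? From the first structure to the last, by the labels: C7-C8 and C4-C9 are there at the end and were not at the start; C8-C4 was there at the start and is not at the end. How is a height on this road made? The product of step 1 lies 44.6 kcal/mol below the starting molecule; step 2's barrier is 45.4 kcal/mol; so its saddle point lies 0.8 kcal/mol above the starting molecule. Which point stands on top? The highest point of this chain is the saddle point of step 1, 21.3 kcal/mol above the starting molecule. Where does the last structure lie? This chain ends 37.0 kcal/mol below the starting molecule. And what do the two barriers say side by side? Step 2 has the largest barrier, 45.4 kcal/mol, which is also the largest rise to any later saddle point: judged by electronic energy, it is the slowest step of this chain. The slowest step of this chain is not its highest point: step 2 has the largest barrier, and the highest point is the saddle point of step 1.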